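Look at the drawing with me, group by group: `CO[C:2]1=[N:1][C@@H:7](Cl)[CH2:5]1>>CO[C:2](/[N:1]=[CH:7]/Cl)=[CH2:5]`. On the left, what sits on C2? A methoxy group, joined through its oxygen, and C2 also carries the double bond to N1. N1 carries no substituent at all: its only neighbours are C2 and C7. C7 holds a chlorine and one hydrogen, and C5 is a methylene with two hydrogens. The reactant is a four-membered ring of three carbons and one nitrogen. C2 and C7 share no bond: N1 links them on one side and C5 on the other.

What does the right-hand side tell you? The ring is gone, and an open chain runs from C5 through C2 and N1 to C7. Which bond has been lost? C5-C7 breaks, the one link between the methylene and the carbon bearing the chlorine. No new connection between atoms appears, and every group stays where it was: the methoxy group on C2, the chlorine on C7.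

Now count the double bonds. The reactant has one, and the product has two. C5-C2 rises to a double bond, and C5 becomes the methylene end of the chain. N1-C7 rises to a double bond, and C7 keeps its hydrogen and its chlorine. C2-N1 drops to a single bond, and that bond now stands between the two double bonds. What about C7 as a centre? In the reactant it has four different substituents, and in the product it has three neighbours. One reaction arrow carries all of these changes.

How high is the barrier to this ring opening?

No structure was relaxed in a solvent: each number there rests on single points at the gas-phase geometries and is set against the gas phase; energies are electronic, at B3LYP-D3(BJ)/def2-SVP, the barrier counted from the minimum at the reactant end of the path; 0.5 kcal/mol or less counts as about the same. The calculation gives this ring opening a barrier of 31.7 kcal/mol in the gas phase. In acetonitrile the conductor-like model raises the barrier by 1.7 kcal/mol and SMD raises it by 2.7 kcal/mol. In toluene the conductor-like model raises the barrier by 0.9 kcal/mol and SMD raises it by 1.7 kcal/mol. Of the two solvents in the conductor-like model, acetonitrile gives the higher barrier, by 0.8 kcal/mol. Charges are IAO charges. The labelled atoms are C2, N1, C7 and C5, the atoms of the ring as drawn in the reactant, and at them C5-C7 breaks, C5-C2 rises to a double bond, N1-C7 rises to a double bond and C2-N1 drops to a single bond. The labelled atoms bear about as much charge, whatever its sign, at the transition state as at the reactant end of the path. Take 100 steps computed alike whose labelled atoms bear about as much charge, signs aside, at the transition state: acetonitrile in the conductor-like model lowers the barrier in 51 of them, leaves it about the same in 33 and raises it in 16; this step is among the 16 with the higher barrier; in SMD acetonitrile raises this step's barrier.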